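A: Start with the open chain `C/[C:1](O)=[N:5]/[C:6](N)=[CH:9]\C`. C1 carries a methyl group and a hydroxyl group and is doubly bonded to N5. N5 is singly bonded to C6, which carries the amino group. C6 is doubly bonded to C9, and C9 bears a methyl group and one hydrogen.

B: And the product?

A: It is `C[C:1]1(O)[N:5]=[C:6](N)[CH:9]1C`, a ring of four atoms made of C1, N5, C6 and C9. C1-C9 forms as the one new bond. C6-C9 drops to a single bond, C6-N5 rises to a double bond, and C1-N5 drops to a single bond. All substituents stay where they were.

B: What would one say about the path from the drawing alone?

A: A forecaster reasoned that closing the small ring should give up the conjugation of the chain. It reasoned that the hydroxyl and amino groups should make the open form comfortable, so the closure should run uphill. The forecaster concluded that the transition state should therefore look like the product. It thought that a polar bias between C1 and C9 might take something off the cost. With only one bond forming, the forecaster expected a smooth passage with no intermediate.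

B: Then let us walk along it. Conventions, please.

A: For the energies, the level is B3LYP-D3(BJ)/def2-SVP in the gas phase and the energies are given in electronic energy, unless something else is named; a barrier is counted from the minimum at the reactant end of the path. For the bonding, the charges are IAO charges and the bond orders are of Wiberg's kind, in the IAO basis.

B: Where do the two chain ends stand when the bond changes set in?

A: The calculation gives this for the gap between the termini: 1% into the stretch of the path in which the bonds change, the electronic energy at B3LYP-D3(BJ)/def2-SVP in the gas phase stands at 34.7 kcal/mol above the minimum at the reactant end of the path; C1-C9 is 2.60 Å long (bond order 0.08).

B: How high is the top?

A: The calculation places the saddle point at a barrier of 47.5 kcal/mol in electronic energy above the minimum at the reactant end of the path at B3LYP-D3(BJ)/def2-SVP in the gas phase. On the same geometries it gives a barrier of 48.2 kcal/mol in electronic energy above the minimum at the reactant end of the path at ωB97M-V/def2-TZVP//B3LYP-D3(BJ)/def2-SVP in the gas phase.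

B: And against what was guessed?

A: On the height, the blind forecast of 41.0 kcal/mol for the barrier in electronic energy above the minimum at the reactant end of the path at B3LYP-D3(BJ)/def2-SVP in the gas phase came out 6.5 kcal/mol too low.

B: Where along the bond changes does that top sit?

A: By the calculation, the transition state comes at 44% of the stretch of the path in which the bonds change. For the new bond itself, C1-C9 reaches half of its change at 48% of that stretch. On the position, the blind forecast that the transition state would be late does not hold: judged by how far the bond changes have come, the transition state is central.

B: Now look beyond the top, at the ring as it closes. What does the new bond look like there?

A: On the product side the calculation shows that 76% into the stretch of the path in which the bonds change, the electronic energy at B3LYP-D3(BJ)/def2-SVP in the gas phase stands at 38.2 kcal/mol above the minimum at the reactant end of the path; C1-C9 is 1.96 Å long (bond order 0.74).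

B: Is there any pause or second phase anywhere on the way?

A: On the shape of the path, the blind forecast that the path would run in one stage holds: the path has a single stage.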